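Which bonds have to be made and broken, and between which atoms, in `N#C[c:3]1[cH:2][cH:5]o[cH:6]1.c1csc([CH:4]=[O:8])c1>>N#C[C:3]1=[CH:2][C@H:5]2O[C@@H:6]1[C@H:4](c1cccs1)[O:8]2`?

As drawn, from left to right, this step is a hetero-Diels-Alder reaction of a diene with a heterodienophile.

Two bonds have to be made: C6-C4 and C5-O8. Nothing breaks outright: C4-O8 drops to a single bond, C6-C3 and C2-C5 each drop to a single bond, and C3-C2 rises to a double bond. The diene partner is a furan, a five-membered ring with one oxygen. The two carbons bonded to that oxygen, C5 and C6, are the ends of the diene, and each bears one hydrogen. C3, the neighbour of C6, carries the cyano group, and C2, the neighbour of C5, carries one hydrogen. The other partner is an aldehyde: C4 bears one hydrogen and a thiophene ring, joined through the ring carbon bonded to sulfur, and O8 is the carbonyl oxygen. At the saddle point the reacting atoms form a ring of six atoms, and the shape is exo. New in the product is a two-atom bridge, C4 and O8, spanning C6 and C5 of the old furan ring, and C4, C5 and C6 are now stereocentres.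

Both barriers count from the separated molecules, at B3LYP-D3(BJ)/def2-SVP, with geometries and harmonic frequencies of that level, as ideal gases at 298.15 K and 1 atm each; in this class two molecules meet at the saddle point. Three terms lead from the electronic barrier to the free energy of activation: zero-point energy, thermal enthalpy, and minus the temperature times the entropy, each as a change. This step's barrier is 28.6 kcal/mol in electronic energy and 42.9 kcal/mol in free energy: a correction of +14.3 kcal/mol. Taken alone the entropy term amounts to +13.7 kcal/mol; joining two freely moving molecules into one unit at the saddle point trades translation and rotation for vibration. Over 630 counted steps of the class: a median correction of +15.1 kcal/mol, +14.2 kcal/mol to +15.9 kcal/mol for four in five; this step's correction lies inside that range. Adding 15.1 kcal/mol to the electronic barrier of each of these steps gave the one in free energy to within 0.9 kcal/mol in at least four cases in five: the margin to keep. On this step the rule predicts 43.7 kcal/mol, the calculation finds 42.9 kcal/mol, 0.8 kcal/mol away, inside the margin.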